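The question: by what path does the ketone in `CC(C)(C)[C:9]1=[CH:2][C@@H:3](C)[C:5](=[O:8])[CH2:1]1>>CC(C)(C)[C:9](/[CH:2]=[CH:3]/C)=[CH2:1].[C-:5]#[O+:8]` lose carbon monoxide, where does its transition state lie, and how high is its barrier?

Two bonds have to break, C3-C5 and C1-C5. No new bond forms between atoms that are separate in the reactant. The remaining changes are changes of order. C3-C2 rises to a double bond. C9-C1 rises to a double bond. C2-C9 drops to a single bond. C5-O8 goes from the double bond of the ketone to the triple bond drawn for carbon monoxide.

The step drawn here, read from left to right, is a cheletropic loss of carbon monoxide from a cyclic ketone to a diene.

The reactant `C[C@@H:3]1[CH:2]=[C:9](C(C)(C)C)[CH2:1][C:5]1=[O:8]` is a five-membered ring. C5 is the carbonyl carbon, bonded to O8 and to its ring neighbours C3 and C1. C3 carries a methyl group and a hydrogen and is a stereocentre. C1 is a methylene group joined to C9, which bears the tert-butyl group. C9 is doubly bonded to C2, and C2 is joined back to C3. Both bonds that must break start at C5, so that atom leaves the ring with O8, and the four remaining ring atoms stay as an open chain: C1, C9, C2, C3, in that order. That chain is the diene `[CH2:1]=[C:9](/[CH:2]=[CH:3]/C)C(C)(C)C`, which keeps the tert-butyl group on C9. In the diene C3 is a doubly bonded carbon that carries the methyl group and is a stereocentre no more. The other product is `[C-]#[O+]`.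

The structures leave several things open. In how many stages does the path run? Where along the path does the transition state lie? Do C3-C5 and C1-C5 change together or one after the other? How high is the barrier, and where do the products lie against the reactant?

Two conventions apply from here on. Unless something else is named, an energy here is an electronic energy at B3LYP-D3(BJ)/def2-SVP in the gas phase, and a barrier is counted from the minimum at the reactant end of the path. By bond order is meant the Wiberg bond order in the IAO basis.

Look now at the two bonds that hold C5 in the ring, at a point on the climb. In the calculation, at 24% of the stretch of the path in which the bonds change the electronic energy at B3LYP-D3(BJ)/def2-SVP in the gas phase is 37.0 kcal/mol above the minimum at the reactant end of the path, with C3-C5 at 1.86 Å (bond order 0.73), C1-C5 at 1.74 Å (0.81).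

Next is the shape of the whole path. On this, the path runs in one stage. As for the place of the saddle point on the path, the transition state lies at 52% of the stretch of the path in which the bonds change, and judged by how far the bond changes have come, the transition state is central.

Each of the two bonds at C5 has its own mark on the same stretch. C3-C5 is half changed at 46% of the stretch of the path in which the bonds change, and C1-C5 is half changed at 48% of that stretch. C3-C5 and C1-C5 are about equally far along at the transition state.

The thing to read next is the pair of distances from C5 to its two ring neighbours at the saddle point itself. In the computed path, at 52% of the stretch of the path in which the bonds change the electronic energy at B3LYP-D3(BJ)/def2-SVP in the gas phase is 53.5 kcal/mol above the minimum at the reactant end of the path, with C3-C5 at 2.15 Å (bond order 0.38), C1-C5 at 2.09 Å (0.42). At 52% of that stretch the path is not yet at its end: the energy there lies 24.3 kcal/mol above the minimum at the product end of the path. The calculation gives a reaction energy of 29.2 kcal/mol in electronic energy between the minima at the two ends of the path at B3LYP-D3(BJ)/def2-SVP in the gas phase.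

How high is the barrier? The computed path has a barrier in electronic energy above the minimum at the reactant end of the path at B3LYP-D3(BJ)/def2-SVP in the gas phase that comes to 53.5 kcal/mol, and beside it stands a barrier in electronic energy above the minimum at the reactant end of the path at ωB97M-V/def2-TZVP//B3LYP-D3(BJ)/def2-SVP in the gas phase that comes to 56.5 kcal/mol.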